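The bonds to be made and broken are read from `C[C:1]#[N+:4][N-:9]/[C:5](C)=[N:2]/c1ccc(C(F)(F)F)cc1>>C[c:1]1[n:4][n:9][c:5](C)[n:2]1-c1ccc(C(F)(F)F)cc1`: C1-N2 is the one new bond, and C1 and N2 are the two ends of an open chain. The step drawn here, read from left to right, is a ring closure of an N-imidoyl nitrile imine to a 4H-1,2,4-triazole. No bond between the labelled atoms is gone on the product side; the remaining changes are changes of bond order. The reactant is an overall neutral molecule that carries two formal charges. Its chain runs from C1 through N4, N9 and C5 to N2. C1 carries a methyl group and is triply bonded to N4, which bears the formal positive charge. N9 bears the formal negative charge and has single bonds to N4 and C5. C5 carries a second methyl group and is doubly bonded to N2, an imine nitrogen. The other substituent on N2 is a phenyl ring with a trifluoromethyl group in the para position. The product is a neutral molecule without formal charges. It has a five-membered ring of three nitrogens and two carbons. In this ring, C1 is bonded to N4 and N2, while C5 is bonded to N9 and N2. N2 thus has bonds to two ring carbons and to the phenyl ring. Written with localised double bonds, the product has C1-N4 as a double bond in place of the triple bond. N9-C5 rises to a double bond, and C5-N2 drops to a single bond. The energies are electronic, in the gas phase; reaction energies are differences between the reactant and the product, each at its lowest located minimum; the two levels differ in how the energy is computed, not in the structures: the geometries are those of B3LYP-D3(BJ)/def2-SVP. This step's reaction energy reads -52.1 kcal/mol at M06-2X/def2-TZVP and -56.2 kcal/mol at ωB97M-V/def2-TZVP, a shift of -4.1 kcal/mol. Over 33 counted steps of this class, the shift has a median of -3.8 kcal/mol, eight of ten from -4.3 kcal/mol to -3.4 kcal/mol; this step, one of those counted, lies inside that span. As to a further step of the class, the estimate of the reaction energy at ωB97M-V/def2-TZVP is the value at M06-2X/def2-TZVP less 3.8 kcal/mol, with a margin of 0.5 kcal/mol (how far that span reaches from its median); such a margin covers the move from one level to the other and says nothing of the error left at the second. This step by the rule: -52.1 kcal/mol less 3.8 kcal/mol comes to -55.9 kcal/mol, where ωB97M-V/def2-TZVP gives -56.2 kcal/mol; the difference, 0.3 kcal/mol, is inside the margin.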